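Which bonds have to be made and which broken in this reaction, `c1coc([C:7]#[C:9][CH2:6][B:4]2OCCO2)c1.C[CH:3]=[O:8]>>C[C@@H:3]([C:7](c1ccco1)=[C:9]=[CH2:6])[O:8][B:4]1OCCO1`?

C7-C3 forms and B4-O8 forms, while C6-B4 breaks.

The step drawn here, read from left to right, is a propargylboration of an aldehyde, in which the far end of the triple bond takes the carbonyl carbon over a ring of six.

Take the left side. One molecule is a furan ring with a carbon chain on the ring carbon next to the ring oxygen. That chain begins at C7, which is joined to C9 by a triple bond. C9 carries the methylene carbon C6, and C6 carries the boron atom B4. B4 belongs to a five-membered ring made of boron, two oxygens and two carbons. The other molecule is acetaldehyde: its carbonyl carbon C3 bears a methyl group and a hydrogen, and it is double-bonded to O8.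

The right side holds a single molecule. B4 passes from C6 to O8, and O8 now links C3 to B4, so B4 carries three oxygens. O8-C3 drops to a single bond. C3 bears four different partners, namely the methyl group, a hydrogen, O8 and C7, and the product is drawn with one defined configuration at this stereocentre. C7 bears the furan ring and C3, and it is double-bonded to C9. C9-C6 rises to a double bond, and C7-C9, a triple bond on the left, is a double bond on the right. C7, C9 and C6 make up an allene, and C6 is its methylene end, with two hydrogens and no boron.

All energies are electronic energies in the gas phase; the two levels differ in how the energy is computed, not in the structures: the geometries are those of B3LYP-D3(BJ)/def2-SVP; a reaction energy is the difference between the separate, relaxed molecules of the two sides.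

This step's reaction energy reads -42.6 kcal/mol at M06-2X/def2-TZVP and -41.1 kcal/mol at ωB97M-V/def2-TZVP: the reaction energy shifts by +1.5 kcal/mol.

Among the 48 steps counted for this class, the median shift is +1.8 kcal/mol and eight of ten fall between +1.3 kcal/mol and +2.3 kcal/mol; this step is not among those counted; it lies inside that span.

As to a further step of the class, the estimate of the reaction energy at ωB97M-V/def2-TZVP is the value at M06-2X/def2-TZVP plus 1.8 kcal/mol, give or take 0.5 kcal/mol (how far that span reaches from its median); the margin tells how well the one level can stand in for the other in this class, not how accurate either is.

Worked on this step, -42.6 kcal/mol plus 1.8 kcal/mol makes -40.8 kcal/mol; the calculation at ωB97M-V/def2-TZVP has -41.1 kcal/mol; the difference, 0.3 kcal/mol, is inside the margin; the rule aside, 1.5 kcal/mol separates the value at M06-2X/def2-TZVP from the value at ωB97M-V/def2-TZVP.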